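I read the drawing first: `C[C@]1(C2CC2)C[C@H:2]2[CH:6]=[N:7][C@:9]1(C)[N:8]=[N:5]2>>C[C@]1(C2CC2)C[CH:2]=[CH:6][N:7]=[C:9]1C.[N:5]#[N:8]`. C9 carries a methyl group. It is bonded to N7, to N8 and to a ring carbon that bears a methyl group and a cyclopropyl group. C2 carries one hydrogen and is bonded to N5, to C6 and to a ring methylene. N5 and N8 form an azo bridge between C2 and C9. C6 is doubly bonded to N7.

Now I commit to the bond changes. Two bonds break: C9-N8 and N5-C2. C9-N7 rises to a double bond. C2-C6 rises to a double bond. C6-N7 drops to a single bond. N8-N5 rises to a triple bond.

The step drawn here, read from left to right, is a retro-Diels-Alder loss of dinitrogen from the bicyclic adduct of an azine and an alkene.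

How high should the barrier be? The forecaster reasoned that breaking two normal carbon-nitrogen single bonds would cost energy. It reasoned that the imine unit would become conjugated with the new C2-C6 double bond. It reasoned that the great strength of the forming triple bond should make the saddle point less costly. For the whole step, the forecaster reasoned that two carbon-nitrogen single bonds would be traded for the nitrogen-nitrogen triple bond. It expected the conjugated cyclic product to add to that gain.

Now I need numbers, and a convention for them. Energies are given in electronic energy at ωB97M-V/def2-TZVP//B3LYP-D3(BJ)/def2-SVP in the gas phase, unless something else is named, and a barrier is counted from the reactant at its lowest located minimum.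

The calculation arrives at a barrier of 10.1 kcal/mol in electronic energy above the reactant at its lowest located minimum at ωB97M-V/def2-TZVP//B3LYP-D3(BJ)/def2-SVP in the gas phase. The blind forecast of 33.0 kcal/mol for the barrier in electronic energy above the reactant at its lowest located minimum at ωB97M-V/def2-TZVP//B3LYP-D3(BJ)/def2-SVP in the gas phase lies 22.9 kcal/mol over the calculated value.

Next I ask where the count starts. The minimum at the reactant end of the path is a starting point of its own. Here the calculation shows a barrier of 10.1 kcal/mol in electronic energy above the minimum at the reactant end of the path at ωB97M-V/def2-TZVP//B3LYP-D3(BJ)/def2-SVP in the gas phase.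

Then I turn to the level of theory. On the geometries optimised at B3LYP-D3(BJ)/def2-SVP, the saddle point's and those of the minima on both sides, the barrier in electronic energy above the reactant at its lowest located minimum in the gas phase comes to 6.9 kcal/mol at B3LYP-D3(BJ)/def2-SVP, 9.5 kcal/mol at M06-2X/6-31G(d), 9.2 kcal/mol at PBE0-D3(BJ)/def2-TZVP, 11.5 kcal/mol at ωB97X-D/def2-SVP and 10.1 kcal/mol at ωB97M-V/def2-TZVP.

I take the shifts one at a time. To begin with, going from B3LYP-D3(BJ)/def2-SVP to M06-2X/6-31G(d)//B3LYP-D3(BJ)/def2-SVP, in electronic energy in the gas phase, raises the barrier, counted from the reactant at its lowest located minimum, by 2.7 kcal/mol. The second comparison is this one: going from B3LYP-D3(BJ)/def2-SVP to PBE0-D3(BJ)/def2-TZVP//B3LYP-D3(BJ)/def2-SVP, in electronic energy in the gas phase, raises the barrier, counted from the reactant at its lowest located minimum, by 2.4 kcal/mol. For the third, going from B3LYP-D3(BJ)/def2-SVP to ωB97X-D/def2-SVP//B3LYP-D3(BJ)/def2-SVP, in electronic energy in the gas phase, raises the barrier, counted from the reactant at its lowest located minimum, by 4.7 kcal/mol.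

The continuum media come after that, one solvent at a time. With the first model, going from the gas phase to a conductor-like polarizable continuum model of toluene at B3LYP-D3(BJ)/def2-SVP, in electronic energy, moves the barrier, counted from the reactant at its lowest located minimum, by 1.0 kcal/mol, which counts as about the same. With the second, going from the gas phase to the SMD (solvation model based on density) continuum model of toluene at B3LYP-D3(BJ)/def2-SVP, in electronic energy, raises the barrier, counted from the reactant at its lowest located minimum, by 1.1 kcal/mol. I move to the other solvent. In its first model, going from the gas phase to a conductor-like polarizable continuum model of acetonitrile at B3LYP-D3(BJ)/def2-SVP, in electronic energy, raises the barrier, counted from the reactant at its lowest located minimum, by 1.8 kcal/mol. In its second, going from the gas phase to the SMD (solvation model based on density) continuum model of acetonitrile at B3LYP-D3(BJ)/def2-SVP, in electronic energy, raises the barrier, counted from the reactant at its lowest located minimum, by 2.2 kcal/mol.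

Where does the step lead? The calculation reaches a reaction energy in electronic energy between the minima at the two ends of the path at ωB97M-V/def2-TZVP//B3LYP-D3(BJ)/def2-SVP in the gas phase that comes to -37.2 kcal/mol. Beside it I set a reaction energy in electronic energy between the minima at the two ends of the path at B3LYP-D3(BJ)/def2-SVP in the gas phase that comes to -35.2 kcal/mol. The figure I need for the end of the story is a reaction energy in electronic energy between the separate, relaxed molecules of the two sides at ωB97M-V/def2-TZVP//B3LYP-D3(BJ)/def2-SVP in the gas phase that comes to -35.3 kcal/mol. Concerning the balance of the whole step, the blind forecast of -48.0 kcal/mol for the reaction energy in electronic energy between the separate, relaxed molecules of the two sides at ωB97M-V/def2-TZVP//B3LYP-D3(BJ)/def2-SVP in the gas phase lies 12.7 kcal/mol under the calculated value.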